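In `CC[C:6]#[N+:7][O-:2]` the carbon C6 carries an ethyl group and is joined through N7, drawn with a positive charge, to O2, drawn with a negative one. In `C/[CH:9]=[CH:8]/C=O` the double bond C9-C8 has a methyl group on C9 and an aldehyde group on C8. The product `CC[C:6]1=[N:7][O:2][C@H:8](C=O)[C@H:9]1C` holds a ring of five atoms. To reach it, C6-C9 forms and O2-C8 forms. The bond C6-N7 drops to a double bond, and C9-C8 drops to a single bond. The oxygen end of the three-atom unit thus arrives at the carbon with the aldehyde group, the carbon end at the carbon with the methyl group.

The forecaster reasoned that the aldehyde group should ease the addition by making the alkene poorer in electrons. It reasoned that the s-cis arrangement would keep the carbonyl group conjugated with the alkene up to the saddle point. The methyl group on C9 was expected to work the other way and to push the barrier up somewhat. The ethyl group on C6 was expected to matter hardly at all. For the reaction energy, the forecaster argued that two pi bonds would be traded for two sigma bonds, and that the charge-separated unit would vanish. The forecaster thought that the lost conjugation between aldehyde and alkene would take back only a small part of that release.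

A number now needs its convention: the level is ωB97M-V/def2-TZVP//B3LYP-D3(BJ)/def2-SVP in the gas phase and the energies are given in electronic energy, unless something else is named; a barrier is counted from the separated molecules. The saddle point, in which the reacting atoms form a ring of five atoms, lies at a barrier in electronic energy above the separated molecules at ωB97M-V/def2-TZVP//B3LYP-D3(BJ)/def2-SVP in the gas phase that comes to 13.0 kcal/mol. The blind forecast of 14.0 kcal/mol for the barrier in electronic energy above the separated molecules at ωB97M-V/def2-TZVP//B3LYP-D3(BJ)/def2-SVP in the gas phase was 1.0 kcal/mol too high, which counts as a hit. Across the whole step the calculation finds a reaction energy of -44.2 kcal/mol in electronic energy between the separate, relaxed molecules of the two sides at ωB97M-V/def2-TZVP//B3LYP-D3(BJ)/def2-SVP in the gas phase. On this second quantity, the blind forecast of -48.0 kcal/mol for the reaction energy in electronic energy between the separate, relaxed molecules of the two sides at ωB97M-V/def2-TZVP//B3LYP-D3(BJ)/def2-SVP in the gas phase was 3.8 kcal/mol too low.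

The same saddle point can be counted from another starting point. The two partners form a complex on their way, and from there the climb is a barrier in electronic energy above the complex of the two partners at ωB97M-V/def2-TZVP//B3LYP-D3(BJ)/def2-SVP in the gas phase that comes to 17.4 kcal/mol. At the level of the geometries, counted from the complex of the two partners the barrier in electronic energy at B3LYP-D3(BJ)/def2-SVP in the gas phase is 6.8 kcal/mol higher than counted from the separated molecules. The depth of the complex is no sharp number here: in a double-zeta basis close partners borrow each other's basis functions, and that lowers both the complex and the transition state by a few kcal/mol against the separated molecules.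

The level is the next thing to vary: on the geometries optimised at B3LYP-D3(BJ)/def2-SVP, the saddle point's and those of the minima on both sides, the barrier in electronic energy above the separated molecules in the gas phase comes to 7.4 kcal/mol at B3LYP-D3(BJ)/def2-SVP, 14.6 kcal/mol at B3LYP/6-31G(d), 7.4 kcal/mol at PBE0-D3(BJ)/def2-SVP, 10.8 kcal/mol at PBE0-D3(BJ)/def2-TZVP and 13.0 kcal/mol at ωB97M-V/def2-TZVP. Against the geometry's own level, going from B3LYP-D3(BJ)/def2-SVP to B3LYP/6-31G(d)//B3LYP-D3(BJ)/def2-SVP, in electronic energy in the gas phase, raises the barrier, counted from the separated molecules, by 7.2 kcal/mol. With the other functional in the same basis, going from B3LYP-D3(BJ)/def2-SVP to PBE0-D3(BJ)/def2-SVP//B3LYP-D3(BJ)/def2-SVP, in electronic energy in the gas phase, moves the barrier, counted from the separated molecules, by 0.0 kcal/mol, which counts as about the same, while going from B3LYP-D3(BJ)/def2-SVP to PBE0-D3(BJ)/def2-TZVP//B3LYP-D3(BJ)/def2-SVP, in electronic energy in the gas phase, raises the barrier, counted from the separated molecules, by 3.4 kcal/mol.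

The medium comes at the end. For acetonitrile, going from the gas phase to a conductor-like polarizable continuum model of acetonitrile at B3LYP-D3(BJ)/def2-SVP, in electronic energy, raises the barrier, counted from the separated molecules, by 2.8 kcal/mol, and going from the gas phase to the SMD (solvation model based on density) continuum model of acetonitrile at B3LYP-D3(BJ)/def2-SVP, in electronic energy, raises the barrier, counted from the separated molecules, by 3.0 kcal/mol. For toluene, going from the gas phase to a conductor-like polarizable continuum model of toluene at B3LYP-D3(BJ)/def2-SVP, in electronic energy, raises the barrier, counted from the separated molecules, by 1.5 kcal/mol, and going from the gas phase to the SMD (solvation model based on density) continuum model of toluene at B3LYP-D3(BJ)/def2-SVP, in electronic energy, raises the barrier, counted from the separated molecules, by 2.7 kcal/mol.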